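Let us begin at the reactant end of the path, before any bond has started to change. You have two separate molecules in front of you, and this is the whole step as drawn: `COC(OC)[C:6]#[N+:1][S-:9].FC(F)(F)[C:8]#[CH:5]>>COC(OC)[c:6]1[n:1][s:9][cH:5][c:8]1C(F)(F)F`. As drawn, from left to right, this step is a 1,3-dipolar cycloaddition of a nitrile sulfide to an alkyne.

What is the molecule on the left? Look at `COC(OC)[C:6]#[N+:1][S-:9]`. You can read it as a chain of three atoms, C6, N1 and S9. C6 is joined to N1 by a triple bond, and N1 is joined to S9 by a single bond. The drawing puts formal charges on this chain, plus on N1 and minus on S9. C6 has one other neighbour, a carbon that carries two methoxy groups and one hydrogen. N1 and S9 carry no group at all.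

And its partner? Take `FC(F)(F)[C:8]#[CH:5]`. Its two reacting atoms are the ends of a triple bond, C8 and C5. C5 bears one hydrogen. C8 bears the trifluoromethyl group, whose carbon holds three fluorines.

Which atoms meet? Read the labels across the arrow, into `COC(OC)[c:6]1[n:1][s:9][cH:5][c:8]1C(F)(F)F`. C6 is now bonded to C8, and S9 is bonded to C5. So the two ends of the three-atom chain have each taken one end of the alkyne. Two bonds form: C6-C8 and S9-C5. No bond breaks in this step.

Now walk round the product: N1, S9, C5, C8, C6 and back to N1. That is a five-membered ring with one nitrogen, one sulfur and three carbons, and the formal charges of the left-hand molecule are gone. What has become of the two triple bonds? C6-N1 and C8-C5 are both drawn as triple bonds in the reactants, and both are bonds of the ring in the product.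

What do the reacting atoms bring into that ring? C6 keeps the carbon with its two methoxy groups, C8 keeps the trifluoromethyl group, and C5 keeps its hydrogen. The new C6-C8 bond joins the two ring carbons that bear groups. The new S9-C5 bond joins the sulfur to the ring carbon that bears hydrogen.

Energies are electronic, at B3LYP-D3(BJ)/def2-SVP in the gas phase, counted from the complex of the two partners; how far a bond has come means the share made of its change in Wiberg bond order between the path's two ends. This step's barrier is 9.8 kcal/mol and its reaction energy -80.9 kcal/mol. The saddle point in numbers: C6-C8 2.40 Å (bond order 0.19) and S9-C5 2.70 Å (bond order 0.24). 17%: so far, on the mean, the two forming bonds have come at the saddle point; over 205 steps of the class, computed alike, the median is 18%, and the middle eight tenths run from 16% to 20%: this step lies at the lower edge of that span, within a point of its end. Of these steps the half with a reaction energy of -75.4 kcal/mol or under has its saddle points at a median of 17%, the other half at 19%: in this class the bonds have come less far at the saddle points of the more downhill steps; this step is of the more downhill half. Its class beside two others computed alike, in the order of their median reaction energies; each gives that median and the median of how far the bonds have come at the saddle points: this step's class, 205 steps: -75.4 kcal/mol, 18%; a hetero-Diels-Alder reaction of a heterodiene with an alkene, 165 steps: -29.0 kcal/mol, 35%; a [1,5]-sigmatropic hydrogen shift, 508 steps: -3.4 kcal/mol, 49%. Eight of ten or more of the steps of this step's class keep within 2 points of its median; allow for as much on a next step of the class; less far the more downhill that next step is.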